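Consider first what the structures as drawn place on the reacting atoms. In `C[C:1](C)=[C:4]=O`, C1 carries two methyl groups and is double-bonded to C4, and C4 is double-bonded to an oxygen. In `CCC(C)=[C:9]=[O:2]`, an unlabelled carbon carries an ethyl and a methyl group and is double-bonded to C9, and C9 is double-bonded to O2. Both terminal carbons thus bear two alkyl groups, and neither bears a hydrogen. The drawn product is `CC/C(C)=[C:9]1/[O:2][C:4](=O)[C:1]1(C)C`. There the bonds C1-C9 and C4-O2 are new. C1-C4 drops to a single bond, and C9-O2 drops to a single bond as well. C1 ends up with four single bonds, to its two methyl groups, to C4 and to C9. C4 keeps its unlabelled oxygen as a carbonyl group. C9 stays double-bonded to the carbon with the ethyl and methyl groups. The product as drawn holds a four-membered ring with one carbon-carbon double bond outside it.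

As drawn, from left to right, this step is a [2+2] cycloaddition of two ketenes to a 4-alkylidene beta-lactone (the diketene type).

From these structures the forecaster reasoned that the two methyl groups would push electron density into C1 and make it the nucleophilic end. C9 was thought to be the electrophilic carbon. Contact between C1 and C9 should therefore be the natural opening event. Charge should then separate, negative on O2 and positive on C4. The attraction between O2 and C4 should then pull the ring shut. The forecaster argued that the carbon-oxygen bond would become favourable only once charge had built up. It concluded that the path would run in two stages, with C1-C9 changing ahead of C4-O2. It reasoned that the one transition state would belong to the approach of C1 to C9, and that ring closure through C4-O2 would come after it. The forecaster judged that this transition state would be central. Four alkyl groups meeting at the C1-C9 contact should add to the barrier, and the attraction between the charges should reduce it. The forecaster inferred a figure for the barrier from that balance.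

For the path itself, what follows is electronic energy at B3LYP-D3(BJ)/def2-SVP in the gas phase wherever nothing else is named, with each barrier counted from the complex of the two partners. Throughout, by bond order is meant the Wiberg bond order in the IAO basis.

Two distances are the thing to look at on the climb, those of C1-C9 and C4-O2. 24% into the stretch of the path in which the bonds change, the electronic energy at B3LYP-D3(BJ)/def2-SVP in the gas phase stands at 23.9 kcal/mol above the complex of the two partners; C1-C9 is 2.10 Å long (bond order 0.28), C4-O2 is 2.48 Å long (0.06).

Where does the transition state lie? The transition state comes at 37% of the stretch of the path in which the bonds change. And how do the two contacts stand at that point? 37% into the stretch of the path in which the bonds change, the electronic energy at B3LYP-D3(BJ)/def2-SVP in the gas phase stands at 27.1 kcal/mol above the complex of the two partners; C1-C9 is 1.86 Å long (bond order 0.52), C4-O2 is 2.35 Å long (0.12). The climb to it comes out as a barrier of 27.1 kcal/mol in electronic energy above the complex of the two partners at B3LYP-D3(BJ)/def2-SVP in the gas phase, set beside a barrier of 26.4 kcal/mol in electronic energy above the complex of the two partners at ωB97M-V/def2-TZVP//B3LYP-D3(BJ)/def2-SVP in the gas phase. Concerning the height, the blind forecast of 24.0 kcal/mol for the barrier in electronic energy above the complex of the two partners at B3LYP-D3(BJ)/def2-SVP in the gas phase was 3.1 kcal/mol too low. The blind forecast that the transition state would be central does not hold: judged by how far the bond changes have come, the transition state is early.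

Do the two bonds change together or one after the other? At the saddle point, at the transition state, C1-C9 is further along than C4-O2. Over the stretch as a whole, C1-C9 reaches half of its change at 35% of the stretch of the path in which the bonds change, and C4-O2 reaches half of its change at 65% of that stretch. As for the sequence, the blind forecast that C1-C9 would change before C4-O2 along the path holds: along the path C4-O2 lags behind C1-C9. The forecast that the path would run in two stages does not hold: along the path the bonds change in one stage.

The far side of the saddle point comes next, with the same two distances to read. 97% into the stretch of the path in which the bonds change, the electronic energy at B3LYP-D3(BJ)/def2-SVP in the gas phase stands at 7.4 kcal/mol below the complex of the two partners; C1-C9 is 1.53 Å long (bond order 0.94), C4-O2 is 1.42 Å long (0.93). The point at 97% of that stretch is not the path's end: its energy stands 22.0 kcal/mol above the minimum at the product end of the path. The step has a -29.4 kcal/mol reaction energy in electronic energy between the minima at the two ends of the path at B3LYP-D3(BJ)/def2-SVP in the gas phase.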